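Let us start with what has to be made and what has to be broken in `c1ccc([C:6]#[N+:8][S-:5])cc1.C[C:2](CC#N)=[CH2:9]>>C[C@:2]1(CC#N)[C:6](c2ccccc2)=[N:8][S:5][CH2:9]1`. C6-C2 forms and S5-C9 forms, and no pair of atoms in the drawing loses its connection. The multiple bonds change as well: C2-C9 drops to a single bond, and C6-N8, drawn triple on the left of the arrow, is drawn double on the right.

Let us take the partners one at a time. `[S-:5][N+:8]#[C:6]c1ccccc1` carries a phenyl ring on C6, and its chain runs C6, N8, S5, with a formal plus on N8 and a formal minus on S5. `[CH2:9]=[C:2](C)CC#N` has its double bond between C2 and C9; C9 is a methylene end, and C2 bears a methyl group and a cyanomethyl group. So each end of the chain has a partner at one end of the alkene: C6 goes to C2, and S5 goes to C9.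

The product `C[C@@:2]1(CC#N)[CH2:9][S:5][N:8]=[C:6]1c1ccccc1` holds a five-membered ring. Going round it from C2, we pass C6, N8, S5 and C9. C2 ends up with four carbon neighbours: the methyl carbon, the cyanomethyl carbon, C6 and C9. The phenyl ring stays on C6, the cyano group is drawn alike on both sides, and the ring is drawn with no formal charges.

As drawn, from left to right, this step is a 1,3-dipolar cycloaddition of a nitrile sulfide to an alkene.

What the drawing leaves open is how high the climb is, where on the path the transition state stands, and how far the bond changes have come there. We need our conventions for that: the level is B3LYP-D3(BJ)/def2-SVP in the gas phase, the energies are given in electronic energy and a barrier is counted from the complex of the two partners, unless something else is named. The charges are IAO charges and the bond orders are of Wiberg's kind, in the IAO basis.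

Now we walk the path from the reactant end and put our finger on C6-C2 and S5-C9: once 1% of the stretch of the path in which the bonds change lies behind, the electronic energy at B3LYP-D3(BJ)/def2-SVP in the gas phase has come to 7.3 kcal/mol above the complex of the two partners; C6-C2 measures 2.81 Å (bond order 0.03), S5-C9 measures 2.89 Å (0.07).

Where does the transition state lie? The transition state comes at 42% of the stretch of the path in which the bonds change.

How high does it stand? Its height is a barrier of 16.1 kcal/mol in electronic energy above the complex of the two partners at B3LYP-D3(BJ)/def2-SVP in the gas phase. Beside that figure stands a barrier of 18.4 kcal/mol in electronic energy above the complex of the two partners at ωB97M-V/def2-TZVP//B3LYP-D3(BJ)/def2-SVP in the gas phase.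

What do the bonds say of its position? Judged by how far the bond changes have come at the transition state, 32% on average (under 40% early, over 60% late), the transition state is early; the per cent of the stretch says where it lies on the way, which is another measure. Along the path the bonds change in one stage.

We walk on and look again at C6-C2 and S5-C9: once 73% of the stretch of the path in which the bonds change lies behind, the electronic energy at B3LYP-D3(BJ)/def2-SVP in the gas phase has come to 2.8 kcal/mol above the complex of the two partners; C6-C2 measures 1.88 Å (bond order 0.71), S5-C9 measures 2.32 Å (0.74). At 73% of that stretch the path is not yet at its end: the energy there lies 32.1 kcal/mol above the minimum at the product end of the path. The calculation gives a reaction energy that comes to -29.3 kcal/mol in electronic energy between the minima at the two ends of the path at B3LYP-D3(BJ)/def2-SVP in the gas phase. B3LYP-D3(BJ)/def2-SVP puts this step's reaction energy too high: on the same geometries ωB97M-V/def2-TZVP gives -40.1 kcal/mol.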